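Two bonds have to be made in `O=[C:2]=[CH2:6].C[C:5](F)=[C:9]=O>>C[C@@:5]1(F)[C:2](=O)[CH2:6][C:9]1=O`: C6-C9 forms and C2-C5 forms. None has to be broken outright as drawn: C6-C2 drops to a single bond, and C5-C9 drops to a single bond. Both reactants are ketenes. In `[CH2:6]=[C:2]=O`, the parent ketene, C2 is doubly bonded to its oxygen and to C6, and C6 is a methylene end with two hydrogens. In `C[C:5](F)=[C:9]=O` the skeleton is the same: C9 is doubly bonded to its oxygen and to C5, and C5 bears a methyl group and a fluorine atom. The new connections are crossed. The methylene end C6 is joined to the oxygen-bearing carbon C9 of the other ketene, and the substituted end C5 is joined to the oxygen-bearing carbon C2. The two oxygen-bearing carbons are not joined to each other, and neither are the two ends. The product `C[C:5]1(F)[C:2](=O)[CH2:6][C:9]1=O` holds a four-membered ring of carbon atoms, running from C5 through C2, C6 and C9 and back to C5. Its carbonyl groups stand at C2 and C9, each of which now has one double bond and two single bonds. C5 has become a ring carbon with four single bonds, to the methyl carbon, the fluorine atom, C2 and C9. C6 is a ring methylene group. Nothing is split off: every atom of the two ketenes is found in the cyclobutanedione. The drawings fix which atoms end up joined, and the energy of the path is a matter for the calculation.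

Energies are electronic, at B3LYP-D3(BJ)/def2-SVP; the barrier is counted from the complex of the two partners; each number in a solvent rests on single points at the gas-phase geometries and is set against the gas phase; 0.5 kcal/mol or less counts as about the same. The calculation finds a barrier of 8.7 kcal/mol in the gas phase for this step. Acetonitrile lowers the barrier by 5.7 kcal/mol in the conductor-like model and lowers it by 6.1 kcal/mol in SMD. The methyl group and the fluorine atom stay on C5 as drawn, and the two hydrogens stay on C6. Toluene lowers the barrier by 3.1 kcal/mol in the conductor-like model and lowers it by 3.1 kcal/mol in SMD. Each of the two oxygen atoms stays doubly bonded to its carbon as drawn, O to C2 on the one side and O to C9 on the other. Acetonitrile leaves the barrier 2.6 kcal/mol below where toluene leaves it, both in the conductor-like model. Charges are IAO charges. The labelled atoms are C2 and C6 of the parent ketene and C5 and C9 of the substituted ketene: C6-C9 forms, C2-C5 forms, and C6-C2 and C5-C9 each drop to a single bond. Signs aside, the labelled atoms bear 0.22 e less charge at the transition state than at the reactant end of the path. Of every 100 steps computed alike whose labelled atoms bear over 0.10 e less charge, signs aside, at the transition state, acetonitrile in the conductor-like model lowers the barrier in 31, leaves it about the same in 36 and raises it in 33: this step is one of the 31 with the lower barrier; in SMD acetonitrile lowers this step's barrier.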